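At the reactant end of the path stand two molecules. One is `c1csc([C:8]#[N+:5][O-:3])c1`. Its carbon C8 carries a thiophene ring, attached through the ring carbon next to sulfur, and is triple-bonded to N5; N5 is bonded to O3, and the drawing puts a formal positive charge on N5 and a formal negative charge on O3. The other is `COC(=O)[C:4](Cl)=[CH2:6]`. Its carbon C4 carries a chlorine atom and the methyl ester group and is double-bonded to C6, a methylene end.

The right side of the drawing is `COC(=O)[C@@:4]1(Cl)[C:8](c2cccs2)=[N:5][O:3][CH2:6]1`. Here the atoms C4, C8, N5, O3 and C6 make up a ring of five atoms, and the formal charges are gone. C4 now carries four different neighbours, namely the chlorine, the ester carbon, C8 and C6, and the drawing gives it a defined configuration. C8 keeps the thiophene ring, and C6 is a methylene group bonded to O3. Two bonds form, C8-C4 and O3-C6. C4-C6 drops to a single bond, and C8-N5, triple on the left, is drawn double on the right. As drawn, from left to right, this step is a 1,3-dipolar cycloaddition of a nitrile oxide to an alkene.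

To follow these atoms along the path, two conventions are needed. The level is B3LYP-D3(BJ)/def2-SVP in the gas phase, the energies are given in electronic energy and a barrier is counted from the complex of the two partners, unless something else is named. By bond order is meant the Wiberg bond order in the IAO basis. How far apart do C8 and C4 stand at the opening of the stretch, and O3 and C6? At 5% of the stretch of the path in which the bonds change, the electronic energy at B3LYP-D3(BJ)/def2-SVP in the gas phase is 7.9 kcal/mol above the complex of the two partners, with C8-C4 at 2.62 Å (bond order 0.04), O3-C6 at 2.39 Å (0.09).

Where along the path does the transition state lie? The transition state comes at 40% of the stretch of the path in which the bonds change. What separates C8 from C4 and O3 from C6 at that place? At 40% of the stretch of the path in which the bonds change, the electronic energy at B3LYP-D3(BJ)/def2-SVP in the gas phase is 15.6 kcal/mol above the complex of the two partners, with C8-C4 at 2.25 Å (bond order 0.26), O3-C6 at 2.07 Å (0.34).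

How high does this transition state stand? The calculation gives a 15.6 kcal/mol barrier above the complex of the two partners, in electronic energy at B3LYP-D3(BJ)/def2-SVP in the gas phase. Computed beside it stands a 17.0 kcal/mol barrier above the complex of the two partners, in electronic energy at ωB97M-V/def2-TZVP//B3LYP-D3(BJ)/def2-SVP in the gas phase.

How far have the two new bonds, C8-C4 and O3-C6, come in bond order at the transition state? The two forming bonds have made 31% of their change in bond order at the transition state, on average: by that measure (under 40% early, over 60% late) it is early; where it lies on the way, in per cent of the stretch, is another measure. The path runs in one stage.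

What do C8-C4 and O3-C6 reach at the close of the stretch? At 100% of the stretch of the path in which the bonds change, the electronic energy at B3LYP-D3(BJ)/def2-SVP in the gas phase is 21.8 kcal/mol below the complex of the two partners, with C8-C4 at 1.61 Å (bond order 0.90), O3-C6 at 1.50 Å (0.90). The point at 100% of that stretch is not the path's end: its energy stands 8.5 kcal/mol above the minimum at the product end of the path. The calculation finds a reaction energy that comes to -30.3 kcal/mol between the minima at the two ends of the path, in electronic energy at B3LYP-D3(BJ)/def2-SVP in the gas phase. With the geometries unchanged, a better level, ωB97M-V/def2-TZVP, gives this step a reaction energy of -39.3 kcal/mol.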